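On first sight of `CC/[CH:5]=[N+:7](\C)[CH2-:9].CC[C:8]#[C:1]C>>CC[C@H:5]1[N:7](C)[CH2:9][C:1](C)=[C:8]1CC`, the forecaster reasoned that a high-lying dipole should meet an alkyne across a small orbital gap. As drawn, from left to right, this step is a 1,3-dipolar cycloaddition of an azomethine ylide to an alkyne. Partner A is `[CH2-:9]/[N+:7](C)=[CH:5]/CC`, which bears C5, N7 and C9, and partner B is `C[C:1]#[C:8]CC`, which bears C1 and C8. Two bonds form, C5-C8 and C9-C1, and they close a ring of five atoms. C5 bears an ethyl group and C9 is a bare methylene end. N7 carries a methyl group and stands between them. On the other side, C1 bears a methyl group and C8 an ethyl group. In the drawn product, C5-N7 drops to a single bond, C8-C1 drops to a double bond, and C5 has become a stereocentre.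

The forecaster reasoned that the lack of an activating group on the alkyne would add to the barrier. It assumed that alkyl groups on both alkyne carbons would add some further cost. It concluded that the barrier should come from the balance of the small gap against those costs. The forecaster reasoned that the unsubstituted end C9 would be the better nucleophile. It expected C9-C1 to be the shorter of the two forming bonds at the transition state. It reasoned that C5-C8 would stay longer because both of its carbons should be more encumbered and C5 should carry more iminium character. The forecaster concluded that so strongly exothermic a closure should reach its transition state well before the product geometry. It pictured both forming bonds still long and the alkyne only slightly bent, and it judged the transition state to be early.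

The calculation now takes over. The setting, unless another is named: enthalpy, ωB97M-V/def2-TZVP//B3LYP-D3(BJ)/def2-SVP, the gas phase, with a barrier measured from the separated molecules. For the change as a whole, the calculation gives a -87.4 kcal/mol reaction energy between the separate, relaxed molecules of the two sides, in enthalpy at ωB97M-V/def2-TZVP//B3LYP-D3(BJ)/def2-SVP in the gas phase.

How high is the climb? One estimate is a barrier that comes to 6.9 kcal/mol above the separated molecules, in enthalpy at B3LYP/6-31G(d)//B3LYP-D3(BJ)/def2-SVP in the gas phase. Next comes a barrier that comes to 4.7 kcal/mol above the complex of the two partners, in enthalpy at ωB97M-V/def2-TZVP//B3LYP-D3(BJ)/def2-SVP in the gas phase. Last comes a barrier that comes to 1.7 kcal/mol above the separated molecules, in enthalpy at ωB97M-V/def2-TZVP//B3LYP-D3(BJ)/def2-SVP in the gas phase. The blind forecast of 15.0 kcal/mol for the barrier in enthalpy above the separated molecules at ωB97M-V/def2-TZVP//B3LYP-D3(BJ)/def2-SVP in the gas phase proved 13.3 kcal/mol too high.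

How long are the forming bonds at the top of the climb? The optimised structure has a C5-C8 distance of 2.57 Å at the transition state. The forecast of 2.35 Å for C5-C8 proved 0.22 Å too short. The other forming bond shows a C9-C1 distance of 2.52 Å. The forecast of 2.20 Å for C9-C1 proved 0.32 Å too short. The product end of the path holds a C5-C8 distance of 1.54 Å at the product end of the path and a C9-C1 distance of 1.52 Å.

Then the charges. Charges are IAO charges and bond orders are Wiberg bond orders in the IAO basis, at B3LYP-D3(BJ)/def2-SVP. C9 passes from a charge of -0.40 e on C9 at the reactant end of the path to a charge of -0.33 e on C9 at the transition state. C5 passes from a charge of -0.21 e on C5 at the reactant end of the path to a charge of -0.15 e on C5 at the transition state. On the alkyne, C8 passes from a charge of -0.07 e on C8 at the reactant end of the path to a charge of -0.11 e on C8 at the transition state. Its neighbour C1 passes from a charge of -0.06 e on C1 at the reactant end of the path to a charge of -0.08 e on C1 at the transition state.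

What does the top of the climb cost each partner? The ylide side needs 3.8 kcal/mol of electronic energy to distort partner A into its transition-state shape at B3LYP-D3(BJ)/def2-SVP in the gas phase. The alkyne side needs 6.9 kcal/mol of electronic energy to distort partner B into its transition-state shape at B3LYP-D3(BJ)/def2-SVP in the gas phase. Against these costs stands an electronic interaction energy of -12.1 kcal/mol between the two distorted partners at the transition state at B3LYP-D3(BJ)/def2-SVP in the gas phase.

How far have the bonds come? Inside the partners the transition state shows a C5-N7 bond order of 1.34 at the transition state, a C9-N7 bond order of 1.33 and a C8-C1 bond order of 2.59. Between them stand a C5-C8 bond order of 0.17 and a C9-C1 bond order of 0.19. C5-C8 has covered 17% of the way to its product bond order, and C9-C1 has covered 19% of the way to its product bond order. On average the two forming bonds stand at 18% of their change in bond order, with a synchronicity of 0.97 at the transition state. C9-C1 and C5-C8 are about equally far along at the transition state. The path runs in one stage. On the position of the transition state along the path, the blind forecast that the transition state would be early holds: this is an early transition state.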